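`C/N=C/C/[C:1](N)=[O+:8]\[O-:4]`

Student: How does the terminal oxygen of this carbonyl oxide get onto the carbon, and where along the way does the energy peak?

Let us begin with the bonds. One new bond has to be made: C1-O4 forms. That is the only bond drawn as new. The other bond at the reacting centre is C1-O8, drawn double in the reactant and single in the product, so C1-O8 drops to a single bond. The link between O8 and O4 is there on both sides of the arrow.

Now look at the structures themselves. The reactant is `C/N=C/C/[C:1](N)=[O+:8]\[O-:4]`. C1 carries an amino group and a methylene group, and that methylene group leads on to an imine whose nitrogen bears a methyl group. C1 is doubly bonded to O8, which has a formal positive charge, and O8 is singly bonded to O4, which has a formal negative charge. The product is `C/N=C/C[C:1]1(N)[O:4][O:8]1`. Here the formal charges are gone, and C1, O4 and O8 make up a ring of three atoms. The amino group and the side chain with the imine are drawn as they were, so all the change sits in three atoms, and these same three atoms form the ring of the transition state.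

That leaves us with things the drawing cannot tell. How long is C1-O4 where its change sets in, and what does the molecule cost in energy there? How high is the top of the path? Where in the stretch of bond change does that top lie? And where do the distance and the energy stand at the product end?

Two conventions are needed to follow the path. On the bonding measures, by bond order is meant the Wiberg bond order in the IAO basis, by charge the IAO charge. On the energies, energies are given in electronic energy at B3LYP-D3(BJ)/def2-SVP in the gas phase, unless something else is named, and a barrier is counted from the minimum at the reactant end of the path.

Start at the reactant end and look at the gap between C1 and O4, the two atoms that have yet to be joined. The calculation gives that at 1% of the stretch of the path in which the bonds change the electronic energy at B3LYP-D3(BJ)/def2-SVP in the gas phase is 20.5 kcal/mol above the minimum at the reactant end of the path, with C1-O4 at 2.09 Å (bond order 0.18).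

Next, ask for the top itself. For the climb the calculation gives a barrier of 20.7 kcal/mol in electronic energy above the minimum at the reactant end of the path at B3LYP-D3(BJ)/def2-SVP in the gas phase. Re-evaluating the energy on the same geometries, the calculation gives a barrier of 17.7 kcal/mol in electronic energy above the minimum at the reactant end of the path at ωB97M-V/def2-TZVP//B3LYP-D3(BJ)/def2-SVP in the gas phase.

Where does that top lie? According to the calculation, the transition state comes at 9% of the stretch of the path in which the bonds change. Judged by how far the bond changes have come, the transition state is early. As for the shape of the whole path, the path runs in one stage.

Beyond the top, keep your eye on the same pair of atoms, C1 and O4, and follow them to the other end, where the ring of three atoms is to be looked for. The calculation finds that at 98% of the stretch of the path in which the bonds change the electronic energy at B3LYP-D3(BJ)/def2-SVP in the gas phase is -2.6 kcal/mol above the minimum at the reactant end of the path, with C1-O4 at 1.45 Å (bond order 0.82).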